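In the reaction as drawn, `COC(=O)[C:5]1=[C:6](c2cccc(C#N)c2)[N:4](C)[C:9](=[O:8])[C:7]1=[O:2]>>COC(=O)[C:5](/[C:6](c1cccc(C#N)c1)=[N:4]/C)=[C:7]=[O:2].[C-:9]#[O+:8]`, a methyl group sits on N4, a phenyl ring with a cyano group at its meta position sits on C6, and a methyl ester sits on C5. As drawn, from left to right, this step is a loss of carbon monoxide from a pyrrole-2,3-dione to an imidoylketene. The reactant is a five-membered ring of N4, C6, C5, C7 and C9. N4 is an amide nitrogen: it is bonded to the methyl group, to C6 and to the carbonyl carbon C9, which bears O8. C9 is also bonded to a second carbonyl carbon, C7, which bears O2, and the two carbonyl groups stand adjacent in the ring. C7 is bonded to C5, and C5 is joined to C6 by a carbon-carbon double bond. That double bond carries the ester group at one end and, at the other, the aryl ring and N4. Two bonds break, N4-C9 and C9-C7, and both belong to C9. C9 leaves the ring with O8 alone, and the C9-O8 bond rises to a triple bond in carbon monoxide. The ring opens, and N4, C6, C5 and C7 form an open chain. The N4-C6 bond rises to a double bond: C6 is now an imine carbon bearing the aryl ring, and N4 bears its methyl group. The C5-C6 bond drops to a single bond. The C7-C5 bond rises to a double bond, and C7, drawn with a double bond to O2 on both sides, is the ketene carbon. C5 bears the ester group, the imine carbon and the ketene carbon. Gas phase, electronic energies, barriers from the reactant at its lowest located minimum; the geometries come from B3LYP-D3(BJ)/def2-SVP. This step's barrier reads 44.9 kcal/mol at B3LYP-D3(BJ)/def2-SVP and 41.9 kcal/mol at ωB97M-V/def2-TZVP, a move by -3.0 kcal/mol. For that change the class's median is -2.6 kcal/mol over 84 steps computed alike; eight of ten lie between -3.9 kcal/mol and -1.6 kcal/mol; this step lies inside that span. A next step of this class computed alike: its barrier at B3LYP-D3(BJ)/def2-SVP plus the class's median, give or take 1.3 kcal/mol, is what to expect at ωB97M-V/def2-TZVP: it held in eight of ten or more of these steps. Held against this step: the sum, 42.3 kcal/mol, lies 0.4 kcal/mol from the barrier at ωB97M-V/def2-TZVP, 41.9 kcal/mol: inside the allowance.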